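`C/[N:1]=[N:6]/[O:5][C:2](N)=O`

The bond to be made is C2-N6 and the bond to be broken is C2-O5 in the reaction `C/[N:1]=[N:6]/[O:5][C:2](N)=O>>C/[N:1]=[N+:6](/[O-:5])[C:2](N)=O`. The class of this step gathers steps that start from one molecule, drawn from two public data sets and recomputed at one level, in each of which, as here, a carbon-nitrogen bond forms and a carbon-oxygen bond breaks. Of a structure only the changing bonds, and which of them have an atom in common, decide on membership; 10 non-hydrogen atoms is the largest member's size.

The reactant is an open chain with no ring and no formal charge. N1 carries a methyl group and is double-bonded to N6, and the methyl group and O5 are drawn on opposite sides of that double bond. N6 bears no other substituent and has a single bond to O5. O5 links N6 to C2, the carbon of a carbamoyl group, which also carries an amino group and a carbonyl oxygen. The two bonds that change by making and breaking, C2-N6 and C2-O5, share the atom C2, and their other ends, N6 and O5, are directly bonded to each other in the reactant. At the saddle point C2, O5 and N6 form a three-membered ring, and N1 lies outside it. The product is an azoxy compound, an open chain again. The new bond C2-N6 gives N6 three neighbours, N1, O5 and C2, and a formal positive charge. O5 is now a terminal oxygen, bonded to N6 alone, and bears a formal negative charge.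

In this class one molecule passes through the saddle point; level, geometries and harmonic frequencies: B3LYP-D3(BJ)/def2-SVP; an ideal gas, 298.15 K, 1 atm; barriers count from the minimum at the reactant end of the path. Three terms lead from the electronic barrier to the free energy of activation: zero-point energy, thermal enthalpy, and minus the temperature times the entropy, each as a change. +0.1 kcal/mol: that is the correction of this step, whose barrier is 47.4 kcal/mol in electronic energy and 47.5 kcal/mol in free energy. One molecule keeps its translation and nearly all its rotation: the entropy term alone comes to +1.4 kcal/mol. 111 of this class's steps give a median correction of -1.6 kcal/mol; their middle four fifths span -2.4 kcal/mol to -0.5 kcal/mol; the step told here lies over that range. Taking 1.6 kcal/mol off the electronic barrier of each of these steps gave the one in free energy to within 1.1 kcal/mol in at least four cases in five: the margin to keep. For this step the median correction gives 45.8 kcal/mol, the computed barrier 47.5 kcal/mol: a gap of 1.7 kcal/mol, outside the margin.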